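Start with the groups at the reacting atoms, and read them from this drawing: `CC(=O)OC[C:4](=O)[O:1]/[CH:5]=[CH:3]\[CH:7]=[N:8]\C>>CC(=O)OC[C:4](=O)[N:8](C)/[CH:7]=[CH:3]\[CH:5]=[O:1]`. The step drawn here, read from left to right, is a 1,5-shift of an acyl group from oxygen to nitrogen.

What do you have on the left? It is one open-chain molecule, an enol ester and an imine at once. C4 is the carbonyl carbon of the ester, it carries an acetoxymethyl group, and its bond to O1 is the link to the enol part. O1 sits on C5, one end of the C3-C5 double bond. Next to C3 comes C7, and C7 is the carbon of the imine. N8 is the imine nitrogen, and a methyl group sits on it.

And on the right? You again have one open-chain molecule, this time an amide and an aldehyde at once. C4 is now the amide carbonyl carbon, and N8 is the amide nitrogen. C5 and O1 make up the aldehyde group, and C7 is the alkene carbon on the amide nitrogen.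

Which bonds are new, and which are gone? N8-C4 forms, and O1-C4 breaks. What happens along the chain between O1 and N8? C5-O1 rises to a double bond, C3-C5 drops to a single bond, C7-C3 rises to a double bond, and N8-C7 drops to a single bond.

In this class one molecule becomes another; for both reaction energies the reactant side's energy is taken off the product side's: a difference between the reactant and the product, each at its lowest located minimum; the geometries, the harmonic frequencies and the energies all come from one level, B3LYP-D3(BJ)/def2-SVP in the gas phase; 298.15 K, every species an ideal gas at 1 atm. For this step the calculation gives a reaction energy of -8.6 kcal/mol in electronic energy and of -7.0 kcal/mol in free energy: its correction is +1.6 kcal/mol. By itself the entropy term is +0.9 kcal/mol: no molecule is gained or lost, so little free motion is traded for vibration or back; the remaining +0.7 kcal/mol of the correction comes from zero-point energy and thermal enthalpy. Across all classes, over 14,077 computed steps in which one molecule becomes another (none larger than 26 non-hydrogen atoms), around a median of 0.0 kcal/mol, four in five of the corrections lie from -1.7 kcal/mol to +2.8 kcal/mol; without a class to go by, the estimate is the electronic reaction energy itself, give or take 2.8 kcal/mol. In this one class 156 steps are counted: median correction +1.4 kcal/mol, four fifths of them between +0.5 kcal/mol and +2.4 kcal/mol; the step told here stands inside that range. To estimate the reaction energy in free energy of a further step of this class, add 1.4 kcal/mol to its electronic reaction energy and allow 1.0 kcal/mol, as far as that range reaches from the median; such a margin covers the correction alone and says nothing of how accurate either reaction energy is. Here the rule by the count of molecules leaves -8.6 kcal/mol as it stands, and the calculation gives -7.0 kcal/mol: a gap of 1.6 kcal/mol, inside that rule's margin of 2.8 kcal/mol. The class's rule yields -8.6 kcal/mol plus 1.4 kcal/mol, that is -7.2 kcal/mol, and leaves 0.2 kcal/mol to the computed -7.0 kcal/mol: inside the class's margin of 1.0 kcal/mol; here the class's rule comes nearer.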